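Start with the two molecules on the board, and read them atom by atom at the places where they react. In one of them, `[O-:5][N+:2]#[C:6]c1cccs1`, you find a chain of three atoms: C6, N2 and O5. C6 carries a thiophene ring, attached through a ring carbon next to the sulfur. C6 is triple-bonded to N2, N2 has a formal plus charge, and O5, bonded to N2, has a formal minus charge. In the other molecule, `C/[CH:8]=[CH:1]\C(F)(F)F`, you have a double bond between C8 and C1. C8 carries a methyl group and one hydrogen, and C1 carries a trifluoromethyl group and one hydrogen. You can see that the two ends of this double bond bear different groups, so you must keep track of which end meets which atom.

Here is the whole step as drawn: `c1csc([C:6]#[N+:2][O-:5])c1.C/[CH:8]=[CH:1]\C(F)(F)F>>C[C@@H:8]1[C:6](c2cccs2)=[N:2][O:5][C@@H:1]1C(F)(F)F`.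

The step drawn here, read from left to right, is a 1,3-dipolar cycloaddition of a nitrile oxide to an alkene.

Now compare the two sides of that drawing. C6-C8 forms and O5-C1 forms: those are the two new bonds. The carbon with the methyl group meets the carbon with the thiophene ring, and the carbon with the trifluoromethyl group meets the oxygen. The product holds a ring of five atoms. C8-C1 drops to a single bond, and C6-N2 is drawn as a double bond on the product side.

Now for the path itself, with two conventions. The setting, unless another is named: electronic energy, B3LYP-D3(BJ)/def2-SVP, the gas phase, with a barrier measured from the complex of the two partners. By bond order is meant the Wiberg bond order in the IAO basis, by charge the IAO charge.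

Keep your eye on C6-C8 and O5-C1, the two pairs of atoms that the drawing joins. Once 4% of the stretch of the path in which the bonds change lies behind, the electronic energy at B3LYP-D3(BJ)/def2-SVP in the gas phase has come to 10.4 kcal/mol above the complex of the two partners; C6-C8 measures 2.56 Å (bond order 0.06), O5-C1 measures 2.53 Å (0.06).

Where does the transition state lie? The transition state comes at 35% of the stretch of the path in which the bonds change.

How high does it stand? The calculation gives a barrier of 16.4 kcal/mol above the complex of the two partners, in electronic energy at B3LYP-D3(BJ)/def2-SVP in the gas phase. Beside it stands a barrier of 18.1 kcal/mol above the complex of the two partners, in electronic energy at ωB97M-V/def2-TZVP//B3LYP-D3(BJ)/def2-SVP in the gas phase.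

Is this transition state early or late? Early or late is judged here by the bond orders: on average the two forming bonds have come 28% of their way at the transition state (early under 40%, late over 60%), which makes it early; the place on the way, in per cent of the stretch, is a second measure. Along the path the bonds change in one stage.

Now read C6-C8 and O5-C1 again, on the other side of the transition state. Once 77% of the stretch of the path in which the bonds change lies behind, the electronic energy at B3LYP-D3(BJ)/def2-SVP in the gas phase has come to 5.4 kcal/mol below the complex of the two partners; C6-C8 measures 1.68 Å (bond order 0.85), O5-C1 measures 1.87 Å (0.68). From the point at 77% of that stretch the energy has 29.2 kcal/mol yet to fall to the minimum at the product end of the path. The step as a whole has a reaction energy of -34.6 kcal/mol between the minima at the two ends of the path, in electronic energy at B3LYP-D3(BJ)/def2-SVP in the gas phase. With the geometries unchanged, a better level, ωB97M-V/def2-TZVP, gives this step a reaction energy of -44.4 kcal/mol.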